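The bonds to be broken and made carry their labels in `C[C@@:8]1(C(F)(F)F)[CH2:6][C:3](=O)[O:5]1>>C[C:8](C(F)(F)F)=[CH2:6].O=[C:3]=[O:5]`. The step drawn here, read from left to right, is a loss of carbon dioxide from a beta-lactone ([2+2] cycloreversion to an alkene).

Start on the left. The starting material is a single molecule with a four-membered ring, and the ring atoms run C8, C6, C3, O5 and back to C8. C8 is a quaternary carbon: it carries a methyl group and a trifluoromethyl group, and its two ring bonds go to C6 and O5. Those four different neighbours make C8 a stereocentre, and the drawing fixes its configuration. C6 is a plain methylene with two hydrogens, bonded to C8 and C3. C3 is the carbonyl carbon of the ring: it has a double bond to an oxygen outside the ring, a single bond to C6 and a single bond to O5. O5 is the ring oxygen, with single bonds to C3 and C8.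

Now the changes. C6-C3 breaks; this is the ring bond from the methylene to the carbonyl carbon. C8-O5 breaks too; this is the ring bond from the oxygen to the carbon with the two substituents. These two bonds share no atom and lie on opposite sides of the ring as drawn. The other two ring bonds stay: C6-C8 rises to a double bond, and O5-C3 rises to a double bond. The ring is gone and two molecules stand on the right: an alkene with a methylene end at C6 and both substituents on C8, and carbon dioxide, in which C3 bears two double bonds to oxygen, one of them to O5.

Electronic energies in the gas phase, barriers from the reactant at its lowest located minimum; both levels on geometries from B3LYP-D3(BJ)/def2-SVP. The barrier of this step: 46.4 kcal/mol at M06-2X/def2-TZVP; 45.3 kcal/mol at ωB97M-V/def2-TZVP; the move, -1.1 kcal/mol. Eight of ten of the 166 steps of its class computed alike show a move between -1.2 kcal/mol and 0.0 kcal/mol, with a median of -0.6 kcal/mol: this step lies inside that span. What to allow for on a next step of this class computed alike: 0.6 kcal/mol around the barrier at M06-2X/def2-TZVP with the class's median added, as in eight of ten or more of these steps. Tried on this step: 45.8 kcal/mol expected, 45.3 kcal/mol found at ωB97M-V/def2-TZVP: off by 0.5 kcal/mol, inside the allowance.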